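`FC(F)(F)OC/[C:1](=[O+:9]/[O-:3])[CH2:8]OC(F)(F)F`

You want two bonds out of this drawing, the one to be made, H8-O3, and the one to be broken, H8-C8: `FC(F)(F)OC/[C:1](=[O+:9]/[O-:3])[CH2:8]OC(F)(F)F>>FC(F)(F)OC/[C:1]([O:9][OH:3])=[CH:8]/OC(F)(F)F`. The step drawn here, read from left to right, is a 1,4-shift of a hydrogen from the syn alkyl group of a carbonyl oxide to its end oxygen.

Start on the left. What molecule do you have there? A carbonyl oxide: C1 is double-bonded to O9, O9 carries the formal positive charge, and the end oxygen O3, joined to O9 by a single bond, carries the formal negative charge. What else sits on C1? Two carbons, C8 and a second one, and as drawn they are alike: each is a methylene carbon bearing a trifluoromethoxy group through its oxygen. Only C8 takes part in the change. Count around it and you find C1, H8, a second hydrogen and the oxygen of the trifluoromethoxy group.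

Now the right side. What molecule is that? A neutral vinyl hydroperoxide, with a chain that runs from C1 through O9 and O3 and ends in H8. Which charges are drawn on those oxygens? None at all. How did the hydrogen get there? H8 passes from C8 to O3. What does that do to the bonds of the carbon skeleton? Look at C1 and its neighbours. C1-O9 drops to a single bond. C8-C1 rises to a double bond. C8 now carries one hydrogen and the trifluoromethoxy group, and the double bond makes the molecule an enol ether at that end.

The geometries come from B3LYP-D3(BJ)/def2-SVP and stay the same at both levels; a reaction energy is the difference between the reactant and the product, each at its lowest located minimum; the comparison is of electronic energies in the gas phase. At M06-2X/def2-TZVP this step's reaction energy is -22.1 kcal/mol; at ωB97M-V/def2-TZVP it is -20.0 kcal/mol: the reaction energy shifts by +2.1 kcal/mol. Over 62 counted steps of this class, the shift has a median of +1.7 kcal/mol, eight of ten from +1.3 kcal/mol to +2.2 kcal/mol; among those counted, this step lies inside that span. On a further step of the class, add 1.7 kcal/mol to its reaction energy at M06-2X/def2-TZVP to estimate the one at ωB97M-V/def2-TZVP, with a margin of 0.5 kcal/mol (how far the span above reaches from its median); the margin tells how well the one level can stand in for the other in this class, not how accurate either is. For this step the rule yields -22.1 kcal/mol plus 1.7 kcal/mol, that is -20.4 kcal/mol, where ωB97M-V/def2-TZVP gives -20.0 kcal/mol; the difference, 0.4 kcal/mol, is inside the margin.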